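How high is the barrier in this step? Turn to the drawing and read it outward from the metal: `[Pd:1]([C@@H:6]([CH2:3]c1cccc2NC(N(CC(NO)=O)Cc12)=O)C(OC)=O)(<-[P:4](c1ccccc1)(c1ccccc1)c1ccccc1)[Br:2]>>[PdH:1]<-1(<-[P:4](c2ccccc2)(c2ccccc2)c2ccccc2)([Br:2])<-[CH:3](=[CH:6]1C(OC)=O)c1cccc2c1CN(CC(=O)NO)C(=O)N2` What happens here is the loss of a beta hydrogen from a palladium alkyl to the metal. What sits on the metal? The ligands on Pd1 at the start include triphenylphosphine and bromide. The alkyl arm completes the set: Pd1 holds C6, which carries a methyl ester, and C6 is bonded to C3, which carries a benzene ring fused to a cyclic urea with a hydroxamic acid side chain on its alkylated nitrogen. A neural network potential named OrbMol v2 gave both geometries and energies. At the start H3 and C3 are held by Pd1 in an agostic contact, which the drawing leaves out. In the drawing Pd1-H3 forms while C3-H3 breaks; C3 joins Pd1 as part of the bound alkene. On Pd1, C6 lies opposite P4 at the start and the former H3 opposite Br2 at the end, and no rearranged form was computed. At the end the two groups on the bound alkene stand on opposite sides of the double bond.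

Given the kind of step, the drawing and a short note on the start, and no number, the forecaster began from the fact that the start was already a held species. It read C6 opposite P4 as placing the C3-H3 bond next to C6 and opposite bromide, with the four-centre arrangement already formed, and it concluded that no ligand had to leave, no rotation was needed, and only a short slide of H3 from C3 onto Pd1 remained. It judged the neutral metal with its bromide less electron-hungry than a cationic one, which left the starting hold of middling strength and kept the barrier from vanishing. Hydride forming opposite bromide looked far better to it than hydride opposite phosphine. The aryl ring on C3 seemed to weaken the breaking bond and stabilise the developing alkene, pulling the barrier down, while the ester on C6 seemed to strengthen the metal-carbon bond and leave the alkene electron-poor and weakly held, pushing it up a little. It counted crowding from the phosphine and the substituted ring as a minor factor, perhaps helping the alkene flatten. Weighing all this, it settled on a small barrier and a rather late saddle, with Pd1-H3 already near a hydride length, a little longer than in the product, and C3-H3 stretched well past its agostic length.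

Now turn to the calculation. OrbMol v2 imitates ωB97M-V/def2-TZVPD, and a small network taught at that level on like steps corrected its electronic energies. Electronic energies include no zero-point energy, and a hydrogen moves in this step. The measure is gas-phase electronic energy, from the starting minimum. The step takes a climb of 2.3 kcal/mol to the saddle point. One initial conformer underlies the barrier. On the barrier the forecaster said 6.0 kcal/mol, which is 3.7 kcal/mol too high. End minus start comes to -0.3 kcal/mol, and the two count as level. In one direction, forward or back, the barrier is near the error of the method.

And the hydrogen itself? In the starting form C3-H3 is 1.22 Å, at the top of the barrier 1.68 Å, and the guess of 1.53 Å for C3-H3 at the transition state proved 0.15 Å too short. Where does it land? At the top of the barrier Pd1-H3 is 1.55 Å, in the final form 1.52 Å, and on Pd1-H3 in the transition state the forecaster named 1.57 Å, which is 0.02 Å too long. The angle C3-H3-Pd1 is 89° at the top of the barrier and 73° in the final form. What happens around the metal meanwhile? Pd1-C3 goes from 2.29 Å in the starting form to 2.26 Å at the top of the barrier. Pd1-C6 moves from 2.05 Å in the starting form to 2.16 Å at the top of the barrier and to 2.30 Å in the final form. In the starting form C6-C3 is 1.48 Å, at the top of the barrier 1.41 Å, in the final form 1.36 Å. Pd1-Br2 passes from 2.44 Å in the starting form to 2.49 Å at the top of the barrier and to 2.55 Å in the final form. At the top of the barrier Pd1-P4 comes to 2.29 Å; it is 2.34 Å in the starting form and 2.26 Å in the final form.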